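Student: Looking only at the drawn structures of this rearrangement, what could one say about its saddle point, and how high does the calculation place the barrier?

Tutor: Let us begin where the forecaster began. The forecaster thought at once of a shift in which an allyl part and an enol ether part slide past each other. You can follow that on the reactant `C/[CH:3]=[CH:2]\[CH2:5][O:9]/[CH:4]=[CH:7]/c1ccoc1` and the product `C[C@H:3]([CH:2]=[CH2:5])[C@@H:7](c1ccoc1)[CH:4]=[O:9]`. The atoms C3, C2, C5, O9, C4 and C7 follow one another in a chain. C7-C3 forms, which joins the two ends of that chain. O9-C5 breaks, which opens it in the middle. C4-O9 rises to a double bond and becomes the aldehyde group. C5-C2 rises to a double bond and becomes the terminal alkene. C7-C4 drops to a single bond, and C2-C3 drops to a single bond as well. A furan ring stands on C7 and a methyl group on C3.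

From these two groups the forecaster reasoned toward the geometry. It reasoned that the furan ring would spread out the negative character gathering on the oxygen-bearing part as the carbon-oxygen bond loosens. It thought that the methyl group would support the positive character arising on the allyl part. The forecaster concluded that the carbon-oxygen bond should be clearly stretched at the saddle point, while the new carbon-carbon bond should still be rather long. For the position along the path the forecaster expected a saddle point roughly midway between the two ends.

The height was argued from several sides. The forecaster thought that some conjugation between the furan ring and the enol ether would be given up as C7 changes its shape. It expected an extra cost from the methyl group of the cis alkene, which should have to take a pseudoaxial place. Against this the forecaster reasoned that exchanging an enol ether for an aldehyde and a simple alkene should supply driving force, and that the furan ring might take something off the height. The barrier was therefore expected in the usual range of such shifts.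

Now to the calculation. At the optimised saddle point the reacting atoms form a ring of six atoms with a chair shape, and the structure has a single imaginary frequency of 347i cm-1. Take the new carbon-carbon bond: the geometry shows C7-C3 measuring 2.48 Å at the transition state. On that distance, the forecast of 2.28 Å for C7-C3 came out 0.20 Å too short. For scale, the finished bond appears as C7-C3 measuring 1.57 Å at the product end of the path. The carbon-oxygen bond starts as O9-C5 measuring 1.43 Å at the reactant end of the path, and at the top of the path we find O9-C5 measuring 2.02 Å at the transition state. The forecast of 1.98 Å for O9-C5 came out 0.04 Å too short, which counts as a hit.

How far have the two bonds come? A word on terms is needed here: by bond order is meant the Wiberg bond order in the IAO basis, by charge the IAO charge, at B3LYP-D3(BJ)/def2-SVP. On this scale C7-C3 has covered 25% of the way to its product bond order at the transition state, and O9-C5 has covered 61% of the way to its product bond order. For the pair, the two forming and breaking bonds have made 43% of their change in bond order on average. As to where the saddle point lies, the blind forecast that the transition state would be central holds: this is a central transition state.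

That leaves your question about the height. A convention comes in front: energies are given in electronic energy at ωB97M-V/def2-TZVP//B3LYP-D3(BJ)/def2-SVP in the gas phase, unless something else is named, and a barrier is counted from the minimum at the reactant end of the path. The path ends at the aldehyde with a reaction energy in electronic energy between the minima at the two ends of the path at ωB97M-V/def2-TZVP//B3LYP-D3(BJ)/def2-SVP in the gas phase that comes to -13.8 kcal/mol. For the climb from the ether the calculation arrives at a barrier in electronic energy above the minimum at the reactant end of the path at ωB97M-V/def2-TZVP//B3LYP-D3(BJ)/def2-SVP in the gas phase that comes to 29.7 kcal/mol. Set against this number, the blind forecast of 27.5 kcal/mol for the barrier in electronic energy above the minimum at the reactant end of the path at ωB97M-V/def2-TZVP//B3LYP-D3(BJ)/def2-SVP in the gas phase came out 2.2 kcal/mol too low.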